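Take the step as drawn, `CO[c:2]1[cH:1][cH:7]o[cH:3]1.CCC(=O)/[CH:4]=[CH:9]\C>>CCC(=O)[C@H:4]1[C@@H:3]2O[C@@H:7]([CH:1]=[C:2]2OC)[C@H:9]1C`, and begin with the bonds: C7-C9 and C3-C4 have to be made. The step drawn here, read from left to right, is a Diels-Alder reaction. Partner A is `CO[c:2]1[cH:1][cH:7]o[cH:3]1`, which bears C1, C2, C3 and C7, and partner B is `C/[CH:9]=[CH:4]\C(=O)CC`, which bears C4 and C9.

Now walk round partner A. C2 carries the methoxy group, the ring oxygen links C3 and C7, and C1 stands between C2 and C7. On partner B, C4 carries the propanoyl group and C9 carries a methyl group. Follow the double bonds through to the product. No bond breaks outright in the drawing: C7-C1, C2-C3 and C9-C4 each drop to a single bond, and C1-C2 rises to a double bond. In the product the ring oxygen bridges C3 and C7, across a new six-membered carbon ring.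

Before the questions, one convention: by bond order is meant the Wiberg bond order in the IAO basis, by charge the IAO charge, at B3LYP-D3(BJ)/def2-SVP. So what is open? Do C7-C9 and C3-C4 close in a single pass, or does one wait for the other? Which of them has come further at the saddle point, and how high is the climb?

Take the path to begin with. The path runs in one stage, and the calculation locates a saddle point with a single imaginary frequency of 457i cm-1. The transition state is endo, with the propanoyl carbonyl group s-cis to the C9-C4 double bond, and its reacting atoms form a ring of six atoms. How long are the new bonds at that point? The optimised structure has C7-C9 at 1.92 Å and C3-C4 at 2.48 Å at the transition state. The bonds you are making finish with C7-C9 measuring 1.57 Å at the product end of the path and C3-C4 measuring 1.59 Å.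

Which bond is in front? Along the path C7-C9 changes before C3-C4, and at the transition state, C3-C4 is less advanced than C7-C9. In terms of bonding, the bond order of C3-C4 at the transition state, 0.26, is smaller than that of C7-C9, 0.54. How far has each come? C7-C9 has covered 57% of the way to its product bond order at the transition state, and C3-C4 has covered 27% of the way to its product bond order. What moves in the imaginary mode? C7-C9 makes up 81% of the stretching of the two forming bonds in the imaginary mode, and C3-C4 makes up 19% of the stretching of the two forming bonds in the imaginary mode.

Where on the path are you, then? On average the two forming bonds stand at 42% of their change in bond order at the transition state, and the transition state is central. The calculation also assigns a synchronicity of 0.65 at the transition state. And the bonds of the old framework? The ring of partner A has C7-C1 with a bond order of 1.24 at the transition state, C2-C3 with a bond order of 1.27 and C1-C2 with a bond order of 1.45. Partner B has C9-C4 with a bond order of 1.33.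

Which partner gives electrons? Partner A has given up 0.20 e of charge at the transition state, and partner B has taken up 0.20 e of charge at the transition state.

Now the height of the climb. The setting, unless another is named: free energy (low modes after Grimme, 1 atm), ωB97M-V/def2-TZVP//B3LYP-D3(BJ)/def2-SVP, the gas phase, with a barrier measured from the separated molecules. For this step the calculation arrives at a barrier of 31.4 kcal/mol at ωB97M-V/def2-TZVP//B3LYP-D3(BJ)/def2-SVP in the gas phase, in free energy (low modes after Grimme, 1 atm), above the separated molecules. And where does the step end? It closes with a reaction energy of 0.4 kcal/mol at ωB97M-V/def2-TZVP//B3LYP-D3(BJ)/def2-SVP in the gas phase, in free energy (low modes after Grimme, 1 atm), between the separate, relaxed molecules of the two sides.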